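Tutor, what is the barrier for `C[c:9]1[n:8][cH:6][cH:1][n:7][n:5]1.C/[CH:10]=[CH:4]/C=O>>C[C@@:9]12[N:8]=[CH:6][C@@H:1]([N:7]=[N:5]1)[C@H:10](C)[C@H:4]2C=O`, and how far does that figure differ from one setting of the calculation to the next?

Start with the bonds that have to be made: C9-C4 and C1-C10 are the two new ones, and no bond on the left of the arrow breaks outright. Read that left side atom by atom. In `C[c:9]1[n:8][cH:6][cH:1][n:7][n:5]1` the six-membered ring runs C9, N8, C6, C1, N7, N5 and back to C9; C9 carries the methyl group, and C6 and C1 each carry a hydrogen. In `C/[CH:10]=[CH:4]/C=O` the carbon-carbon double bond joins C10, which carries a methyl group, to C4, which carries the aldehyde group. C4 pairs with the methyl-bearing C9, and C10 pairs with C1, the ring carbon bonded to N7. C9 and C1 stand opposite each other in the ring, with N8 and C6 on one side and N5 and N7 on the other, so the alkene is taken up across the ring.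

Now follow the other bonds. C4-C10 drops to a single bond. In the ring, C9-N5, N7-C1, C9-N8 and C6-C1 drop to single bonds, while N5-N7 and N8-C6 rise to double bonds. The result is the bicyclic `C[C@@H:10]1[C@@H:4](C=O)[C@:9]2(C)[N:8]=[CH:6][C@H:1]1[N:7]=[N:5]2`. C9 and C1 are its bridgeheads, and three two-atom bridges link them: N8 and C6, N5 and N7, C4 and C10. The two bridges with nitrogen each hold a double bond, and the third holds the methyl group and the aldehyde group. In the transition state of this step, the aldehyde's carbonyl group is s-trans to the reacting C4-C10 double bond.

Each number in a solvent rests on single points at the gas-phase geometries, in electronic energy at B3LYP-D3(BJ)/def2-SVP, and is set against the gas phase; the barrier is counted from the complex of the two partners; up to 0.5 kcal/mol counts as about the same. For the step that joins C9 to C4 and C1 to C10, the calculation gives a barrier of 25.0 kcal/mol in the gas phase. With the conductor-like model, acetonitrile leaves the barrier unchanged to the tenth of a kcal/mol; toluene lowers it by 0.1 kcal/mol: both count as about the same as in the gas phase. With SMD, acetonitrile raises the barrier by 0.5 kcal/mol; toluene raises it by 0.9 kcal/mol: the first counts as about the same as in the gas phase. For toluene SMD leaves the barrier 1.0 kcal/mol above the conductor-like model's, the larger of the two gaps between the models. By charge is meant the IAO charge. The labelled atoms are C9, N8, C6, C1, N7 and N5 in the ring and C4 and C10 of the alkene; at them C9-C4 and C1-C10 form, N5-N7 and N8-C6 rise to double bonds, and C9-N5, N7-C1, C9-N8, C6-C1 and C4-C10 drop to single bonds. At the transition state the labelled atoms bear about as much charge, signs aside, as at the reactant end of the path. In every 100 steps computed alike whose labelled atoms bear about as much charge, signs aside, at the transition state, acetonitrile in the conductor-like model lowers the barrier in 51, raises it in 16 and leaves it about the same in 33: this step belongs to the 33 with about the same barrier; in SMD acetonitrile leaves this step's barrier about the same.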